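Let us begin with what the forecaster could see, and what it could not. It had the structures, the bonds that change, the level and the medium. What it lacked was every number of the calculation. You have the same drawing in front of you, so look at it with care.

The reaction as drawn is `C1C[C:6](=[CH2:8])[C:3]1=[CH2:1].C1COC(C[CH:7]=[O:5])O1>>C1COC(C[C@H:7]2[CH2:1][C:3]3=[C:6](CC3)[CH2:8][O:5]2)O1`. As drawn, from left to right, this step is a hetero-Diels-Alder reaction of a diene with a heterodienophile. Partner A is `[CH2:1]=[C:3]1CC[C:6]1=[CH2:8]`, which bears C1, C3, C6 and C8, and partner B is `[O:5]=[CH:7]CC1OCCO1`, which bears O5 and C7. Read the structures from the left. Partner A is a four-membered ring with two methylene ends on neighbouring ring carbons: C1 sits on C3, C8 sits on C6, and C3 and C6 are bonded to each other. Partner B is an aldehyde, with C7 doubly bonded to O5, on a short chain that ends in a five-membered ring holding two oxygens. Which bonds must form? C1-C7 is a new bond, and C8-O5 is a new bond, so a six-membered ring closes in the product. In the drawn product, C3-C6 rises to a double bond. C1-C3 drops to a single bond, C6-C8 drops to a single bond, and C7-O5 drops to a single bond.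

What would you say with only these drawings? The forecaster reasoned that the four-membered ring locks the diene in a reactive shape. It argued that the product would carry its double bond inside that small ring, and that this would limit the driving force. The forecaster judged the aldehyde a weak partner with no acid present. The forecaster concluded that the barrier would be nothing unusually low. On the bonds, the forecaster reasoned that C7 would act as the electrophilic end and C1 as the nucleophilic end, so that C1-C7 should be well on its way. It expected C8-O5 to stay long because oxygen should be the poorer bond-forming partner. The forecaster concluded that the transition state would be central overall, with one bond advanced and the other still open.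

Now to the calculation. The path here is the exo one, and the reacting atoms form a ring of six atoms at its transition state, a saddle point with a single imaginary frequency of 554i cm-1. The path has a single stage.

How far apart are the reacting atoms at that saddle point? The optimised structure has C1-C7 at 2.01 Å at the transition state. The forecast of 2.05 Å for C1-C7 turned out 0.04 Å too long, which counts as a hit. On the carbon-oxygen side, the same structure shows C8-O5 at 2.02 Å, and the forecast of 2.45 Å for C8-O5 turned out 0.43 Å too long. For scale, the path finishes with C1-C7 at 1.55 Å at the product end of the path and C8-O5 at 1.42 Å.

One definition is needed next: by bond order is meant the Wiberg bond order in the IAO basis, by charge the IAO charge, at B3LYP-D3(BJ)/def2-SVP. How far have the new bonds come? The saddle point has C1-C7 with a bond order of 0.51 at the transition state and C8-O5 with a bond order of 0.37. Measured against the whole change, C1-C7 stands at 51% of its change in bond order, and C8-O5 stands at 38% of its change in bond order. The two forming bonds have made 45% of their change in bond order on average, with a synchronicity of 0.85 at the transition state. The blind forecast that the transition state would be central holds: the transition state is central.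

And the bonds being rewritten? In partner A the computed values include C3-C6 with a bond order of 1.36 at the transition state, C1-C3 with a bond order of 1.37 and C6-C8 with a bond order of 1.44. The carbonyl of partner B stands with C7-O5 with a bond order of 1.40. What of the charge between the partners? Partner A has given up 0.22 e of charge at the transition state, and partner B has taken up 0.22 e of charge at the transition state.

That brings you to the energy. What follows is electronic energy at ωB97M-V/def2-TZVP on geometries from B3LYP-D3(BJ)/def2-SVP in the gas phase, with each barrier counted from the separated molecules, wherever nothing else is named. Start with the overall balance, where the calculation has a reaction energy that comes to -24.9 kcal/mol in electronic energy between the separate, relaxed molecules of the two sides at ωB97M-V/def2-TZVP//B3LYP-D3(BJ)/def2-SVP in the gas phase. What does the saddle point cost? Partner A needs 26.4 kcal/mol of electronic energy to distort partner A into its transition-state shape at B3LYP-D3(BJ)/def2-SVP in the gas phase. Partner B needs 18.6 kcal/mol of electronic energy to distort partner B into its transition-state shape at B3LYP-D3(BJ)/def2-SVP in the gas phase. Against these stands an electronic interaction energy of -27.5 kcal/mol between the two distorted partners at the transition state at B3LYP-D3(BJ)/def2-SVP in the gas phase. The 26.4 kcal/mol of electronic energy to distort partner A, the 18.6 kcal/mol of electronic energy to distort partner B and the electronic interaction energy of -27.5 kcal/mol between them add up to the barrier of 17.5 kcal/mol in electronic energy above the separated molecules at B3LYP-D3(BJ)/def2-SVP in the gas phase. Finally, the calculation puts the step at a barrier of 24.7 kcal/mol in electronic energy above the separated molecules at ωB97M-V/def2-TZVP//B3LYP-D3(BJ)/def2-SVP in the gas phase. The blind forecast of 26.0 kcal/mol for the barrier in electronic energy above the separated molecules at ωB97M-V/def2-TZVP//B3LYP-D3(BJ)/def2-SVP in the gas phase turned out 1.3 kcal/mol too high, which counts as a hit.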